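Look at the two molecules as drawn, `C/[N+:7]([CH2-:2])=[CH:4]/C` and `c1cc(C[C:1]#[CH:8])co1`. What sits on the atoms that will react? In the nitrogen-bearing molecule, N7 carries a methyl group and stands between two carbons. As drawn, N7 bears the plus charge and C2 the minus charge. C2 is a bare methylene end with only hydrogens on it, and C4 carries a methyl group and one hydrogen. In the other molecule a triple bond joins C1 and C8. C8 is the terminal carbon and bears one hydrogen, while C1 carries a methylene group that links it to a furan ring.

Each molecule has one substituted end and one unsubstituted end. How can they meet? You can write down two ways. In the substituted carbon at unsubstituted carbon path, the new bonds are C4-C8 and C2-C1, which gives `C[N:7]1[CH2:2][C:1](Cc2ccoc2)=[CH:8][C@H:4]1C`. In the substituted carbon at substituted carbon path, the new bonds are C4-C1 and C2-C8, which gives `C[N:7]1[CH2:2][CH:8]=[C:1](Cc2ccoc2)[C@@H:4]1C`. Each product holds a ring of five atoms: N7, C2, C1, C8 and C4. In both, C4-N7 drops to a single bond, and the triple bond between C1 and C8 becomes a double bond.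

Which pairing should come with the lower barrier? The forecaster reasoned that a methyl group and a furylmethyl group would get in each other's way at a C4-C1 bond. The forecaster thought, probably mistakenly, that the methyl group would make C4 the more nucleophilic end, which is more likely the unsubstituted C2. It argued that the terminal carbon C8 would accept electrons most readily. From those premises, the forecaster judged that C4-C8 would be the better-matched bond. The forecaster expected that the substituted carbon at unsubstituted carbon path would have the lower barrier.

The level is ωB97M-V/def2-TZVP//B3LYP-D3(BJ)/def2-SVP in the gas phase, the energies are given in electronic energy and a barrier is counted from the separated molecules, unless something else is named. Now the two barriers. The blind forecast that the substituted carbon at unsubstituted carbon path would have the lower barrier does not hold: the barrier in electronic energy above the separated molecules at ωB97M-V/def2-TZVP//B3LYP-D3(BJ)/def2-SVP in the gas phase on the substituted carbon at unsubstituted carbon path, 0.9 kcal/mol, and that on the substituted carbon at substituted carbon path, 0.5 kcal/mol, are about the same. How far apart do they lie? The barrier in electronic energy above the separated molecules at ωB97M-V/def2-TZVP//B3LYP-D3(BJ)/def2-SVP in the gas phase of the substituted carbon at substituted carbon path and that of the substituted carbon at unsubstituted carbon path lie 0.4 kcal/mol apart, which counts as about the same. The substituted carbon at substituted carbon path and the substituted carbon at unsubstituted carbon path lie too close to name a winner.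

Turn now to the transition states themselves. By bond order is meant the Wiberg bond order in the IAO basis, by charge the IAO charge, at B3LYP-D3(BJ)/def2-SVP. In each path the reacting atoms form a ring of five atoms. The transition state is early in both paths. How do the two forming bonds share the work? At the transition state of the substituted carbon at unsubstituted carbon path, C2-C1 and C4-C8 are about equally far along. At the transition state of the substituted carbon at substituted carbon path, C2-C8 and C4-C1 are about equally far along. Now set the two paths side by side: the two paths are about the same in the mean share of their change in bond order that the two forming bonds have made, the charge on C4, the charge on C2 and the synchronicity, all at the transition state.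

What can you read on the two carbons of the former triple bond? One path shows -0.28 e on C8 at the transition state of the substituted carbon at unsubstituted carbon path and -0.07 e on C1. The other path shows -0.27 e on C8 at the transition state of the substituted carbon at substituted carbon path and -0.08 e on C1.

Now go to the far side of each path, to the two products. The reaction energy in electronic energy between the separate, relaxed molecules of the two sides at ωB97M-V/def2-TZVP//B3LYP-D3(BJ)/def2-SVP in the gas phase on the substituted carbon at unsubstituted carbon path, -86.5 kcal/mol, and that on the substituted carbon at substituted carbon path, -86.9 kcal/mol, are about the same. Last, what do the barriers look like from the method that built the geometries? The barrier in electronic energy above the separated molecules at B3LYP-D3(BJ)/def2-SVP in the gas phase on the substituted carbon at unsubstituted carbon path, -1.9 kcal/mol, and that on the substituted carbon at substituted carbon path, -2.4 kcal/mol, are about the same.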